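`c1ccc([C:1]([CH:9]=[C:2]=[O:5])=[O:3])cc1.C[C:8](CF)=[O:4]>>C[C@@:8]1(CF)[O:3][C:1](c2ccccc2)=[CH:9][C:2](=[O:5])[O:4]1`

`c1ccc(O[C:1]([CH:9]=[C:2]=[O:5])=[O:3])cc1.C[C:8](CF)=[O:4]>>C[C@@:8]1(CF)[O:3][C:1](Oc2ccccc2)=[CH:9][C:2](=[O:5])[O:4]1`

The pair shown is made of two reactions of a single class: from left to right as drawn, a [4+2] cycloaddition of an alpha-oxoketene with a carbonyl compound to a 1,3-dioxin-4-one each time.

The phenyl member and the phenoxy member differ at one position: the group on C1 is a phenyl ring in the phenyl member, and in the phenoxy member a phenyl ring joined to C1 through an oxygen atom. The left-hand side of each reaction holds two separate molecules. One is the alpha-oxoketene, in which C1 carries the carbonyl oxygen O3 and is bonded to C9, C9 is double-bonded to C2, and C2 is double-bonded to O5. The other, the same molecule in both members, is a ketone whose carbonyl carbon C8 carries O4, a methyl group and a fluoromethyl group. The right-hand side of each reaction is one molecule with a six-membered ring. That ring runs through C8, O3, C1, C9, C2 and O4 and back to C8. Two bonds form, O3-C8 and C2-O4, and they join the two molecules of the left-hand side at both ends. C8-O4 drops to a single bond, as do O3-C1 and C9-C2, while C1-C9 rises to a double bond. C1 is thus an atom whose bonds change, and the changed group is attached directly to it on both sides of each reaction.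

Structures are not part of the comparison: reactants and products are those optimised at B3LYP-D3(BJ)/def2-SVP for both levels; two reaction energies within 1.0 kcal/mol of each other are too close to call; otherwise the more negative one is named as the lower; neither the kind of energy nor the medium changes: each number is an electronic reaction energy in the gas phase; one definition serves both members: right-hand side less left-hand side, taken between the separate, relaxed molecules of the two sides.

The phenyl member has a reaction energy of -32.1 kcal/mol at B3LYP-D3(BJ)/def2-SVP, the phenoxy member one of -21.1 kcal/mol: the phenyl member is lower in reaction energy by 11.0 kcal/mol.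

The phenyl member's reaction energy at ωB97M-V/def2-TZVP amounts to -29.9 kcal/mol, the phenoxy member's to -18.5 kcal/mol; the two differ by 11.4 kcal/mol, with the phenyl member the lower.

The difference, the phenoxy member's reaction energy less the phenyl member's, is itself a reaction energy: that of a formal exchange, the phenoxy member's reaction run forwards and the phenyl member's run backwards.

The phenyl member's reaction energy shifts by +2.2 kcal/mol between B3LYP-D3(BJ)/def2-SVP and ωB97M-V/def2-TZVP; the phenoxy member's shifts by +2.6 kcal/mol; that takes the difference from +11.0 kcal/mol to +11.4 kcal/mol: a change of 0.4 kcal/mol.

In this class, where 824 pairs of 468 reactions are counted, a reaction energy shifts by 1.3 kcal/mol in the median, a difference by 0.6 kcal/mol (sizes only); eight in ten differences change by 1.4 kcal/mol at most; ranking is possible at B3LYP-D3(BJ)/def2-SVP for 551 pairs: at ωB97M-V/def2-TZVP the ranking comes out the same in 472, opposite in 1, too close to call in 78; this pair is part of that count.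

On a further pair from this class, take the difference at ωB97M-V/def2-TZVP to be its value at B3LYP-D3(BJ)/def2-SVP: within 1.4 kcal/mol of that value eight times out of ten; the lower member stays the lower in 472 of 551 pairs that can be ranked; single reaction energies are shifted at least twice as much, 1.3 kcal/mol against 0.6 kcal/mol in the median; the 1.4 kcal/mol reflects how the differences scatter, not how accurate either level is.

This pair: a change of 0.4 kcal/mol in the difference, within the 1.4 kcal/mol that covers eight pairs in ten; the ranking is the same both times: the phenyl member lies lower at B3LYP-D3(BJ)/def2-SVP and at ωB97M-V/def2-TZVP.

How often such an estimate holds was counted on some computed cases of the class; for further cases it may hold less often.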